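`C[C:7](/[CH:3]=[N:2]/c1cccc(C#N)c1)=[N+:4]=[N-:6]`

Take nothing on trust, and begin with what the drawing shows. C7 carries a methyl group and the diazo unit: N4 is bonded to C7, and N6 is the terminal nitrogen. As drawn, N4 bears the positive formal charge and N6 the negative one. C3 is a CH group bonded to C7 and doubly bonded to N2, and N2 carries a benzene ring with a cyano group in the meta position.

The reaction as drawn is `C[C:7](/[CH:3]=[N:2]/c1cccc(C#N)c1)=[N+:4]=[N-:6]>>C[c:7]1[cH:3][n:2](-c2cccc(C#N)c2)[n:6][n:4]1`. The step drawn here, read from left to right, is a ring closure of an alpha-diazoimine to a 1,2,3-triazole.

Check the two sides against each other. Both hold the same atoms: nothing leaves and nothing enters. The product contains a ring of five atoms, three nitrogens and two carbons. N2 and N6 are unbonded on the left and bonded on the right, so N2-N6 is the one new bond, and it closes the ring. N4 stays bonded to C7 and N6, the benzene ring stays on N2, the methyl group stays on C7, and C3 keeps its hydrogen. The cyano group stands outside the bonds that change.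

For what comes next, charges are IAO charges and bond orders are Wiberg bond orders in the IAO basis. N2-C3 drops to a single bond, as does N4-C7 in the product's Kekulé form; C3-C7 gains double-bond character, and N4-N6, though still double in that form, changes its computed order.

Energy and course are matters for the calculation, and here energies are given in electronic energy at B3LYP-D3(BJ)/def2-SVP in the gas phase, unless something else is named, and a barrier is counted from the minimum at the reactant end of the path. N2 and N6 are the atoms to watch. What is the distance N2-N6 on the way up, and what does that point cost? At 25% of the stretch of the path in which the bonds change the electronic energy at B3LYP-D3(BJ)/def2-SVP in the gas phase is 6.9 kcal/mol above the minimum at the reactant end of the path, with N2-N6 at 2.33 Å (bond order 0.27). Where, then, does the transition state lie? The transition state lies at 30% of the stretch of the path in which the bonds change. Judged by how far the bond changes have come, the transition state is early.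

How high is that transition state? The climb comes out as a 7.0 kcal/mol barrier in electronic energy above the minimum at the reactant end of the path at B3LYP-D3(BJ)/def2-SVP in the gas phase. Beside it stands a 9.2 kcal/mol barrier in electronic energy above the minimum at the reactant end of the path at ωB97M-V/def2-TZVP//B3LYP-D3(BJ)/def2-SVP in the gas phase. How many stages does the path have? The path has a single stage.

Back to the one new bond: where along the stretch does N2-N6 reach the middle of its change? N2-N6 is half changed at 63% of the stretch of the path in which the bonds change. How close to a single bond has N2-N6 come at the last point worth asking about? At 96% of the stretch of the path in which the bonds change the electronic energy at B3LYP-D3(BJ)/def2-SVP in the gas phase is 10.4 kcal/mol below the minimum at the reactant end of the path, with N2-N6 at 1.46 Å (bond order 1.11). The point at 96% of that stretch is not the path's end: its energy stands 8.9 kcal/mol above the minimum at the product end of the path. The calculation finds a reaction energy of -19.3 kcal/mol in electronic energy between the minima at the two ends of the path at B3LYP-D3(BJ)/def2-SVP in the gas phase.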